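Start with what you can read off the drawing: `COC[C@H:7]1[CH:3]=[CH:9][CH2:4]1>>COC/[CH:7]=[CH:3]\[CH:9]=[CH2:4]`. C7 carries a hydrogen and a methoxymethyl group, and its ring neighbours are C3 and C4. C4 is a methylene group with no substituent. C3 and C9 are the two carbons of the ring double bond, each with one hydrogen. The reactant holds a four-membered ring of carbon atoms.

What has to change? C7-C4 breaks, so the ring is gone in the product. C7-C3 rises to a double bond, C9-C4 rises to a double bond, and C3-C9 drops to a single bond. The methoxymethyl group stays on C7. As drawn, from left to right, this step is an electrocyclic ring opening of a cyclobutene.

So how high is the saddle point of this step? And when you say "the barrier", which number do you mean? Does that number move when you change the kind of energy, and by how much? Let us fix the ground first. Unless something else is named, an energy here is an electronic energy at ωB97M-V/def2-TZVP on geometries from B3LYP-D3(BJ)/def2-SVP in the gas phase and a barrier is counted from the reactant at its lowest located minimum.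

On that footing, the calculation gives the step a 38.7 kcal/mol barrier in electronic energy above the reactant at its lowest located minimum at ωB97M-V/def2-TZVP//B3LYP-D3(BJ)/def2-SVP in the gas phase. That is our starting point, the bare electronic energy.

What happens once zero-point energy comes in? The step then has a 37.2 kcal/mol barrier in electronic energy with zero-point energy above the reactant at its lowest located minimum at ωB97M-V/def2-TZVP//B3LYP-D3(BJ)/def2-SVP in the gas phase. Seen as a shift, going from electronic energy to electronic energy with zero-point energy at B3LYP-D3(BJ)/def2-SVP in the gas phase lowers the barrier, counted from the reactant at its lowest located minimum, by 1.5 kcal/mol.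

And enthalpy? Here you find a 37.1 kcal/mol barrier in enthalpy above the reactant at its lowest located minimum at ωB97M-V/def2-TZVP//B3LYP-D3(BJ)/def2-SVP in the gas phase. Seen as a shift again, going from electronic energy to enthalpy at B3LYP-D3(BJ)/def2-SVP in the gas phase lowers the barrier, counted from the reactant at its lowest located minimum, by 1.6 kcal/mol.

What comes after that? The harmonic treatment yields a 37.4 kcal/mol barrier in free energy (harmonic, 1 atm) above the reactant at its lowest located minimum at ωB97M-V/def2-TZVP//B3LYP-D3(BJ)/def2-SVP in the gas phase. As a shift, going from electronic energy to free energy (harmonic, 1 atm) at B3LYP-D3(BJ)/def2-SVP in the gas phase lowers the barrier, counted from the reactant at its lowest located minimum, by 1.3 kcal/mol.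

What about the low modes? Treated after Grimme, they yield a 37.4 kcal/mol barrier in free energy (low modes after Grimme, 1 atm) above the reactant at its lowest located minimum at ωB97M-V/def2-TZVP//B3LYP-D3(BJ)/def2-SVP in the gas phase.

That leaves the standard state. The standard state of a free energy is the fixed pressure or concentration at which each species is taken to be present, and for a dissolved species it is a concentration. Now switch to that concentration and keep the harmonic treatment: the calculation arrives at a 37.4 kcal/mol barrier in free energy (harmonic, 1 M) above the reactant at its lowest located minimum at ωB97M-V/def2-TZVP//B3LYP-D3(BJ)/def2-SVP in the gas phase. With the low modes after Grimme, the step has a 37.4 kcal/mol barrier in free energy (low modes after Grimme, 1 M) above the reactant at its lowest located minimum at ωB97M-V/def2-TZVP//B3LYP-D3(BJ)/def2-SVP in the gas phase.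

Where does the step lead? The step has a reaction energy that comes to -7.2 kcal/mol in electronic energy between the minima at the two ends of the path at ωB97M-V/def2-TZVP//B3LYP-D3(BJ)/def2-SVP in the gas phase. It also has a reaction energy that comes to -9.8 kcal/mol in electronic energy between the minima at the two ends of the path at B3LYP-D3(BJ)/def2-SVP in the gas phase.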